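How high is the barrier when an iron hydride meets a ketone? The drawing sets out the case: `CCCc1o/c(=N\c2ccccc2)sc1[C:7](C)=[O:5].[FeH2:6]<-1<-2(<-[NH:9](CC[P:4]1(C(C)C)C(C)C)CC[P:1]2(C(C)C)C(C)C)<-[C-]#[O+]>>CCCc1o/c(=N\c2ccccc2)sc1[C@H:7](C)[O-:5].[FeH+:6]<-1<-2(<-[P:4](CC[NH:9]1CC[P:1]2(C(C)C)C(C)C)(C(C)C)C(C)C)<-[C-]#[O+]`. In the starting complex Fe6 holds carbon monoxide and an amine pincer with two diisopropylphosphino arms. H6a and H6b are bonded to Fe6 as well, and H9 is bonded to N9. The partner is a methyl ketone, with C7 bonded to O5, on a ring of carbon, oxygen and sulfur that bears a propyl group and a phenylimino group. At the start the two molecules make up a single complex. As the drawing has it, C7-H6a forms, and Fe6-H6a breaks. What happens here is the shift of a hydride from a pincer complex of iron to a carbonyl group, as far as the ion pair. The end drawing leaves H6b, carbon monoxide and the pincer on Fe6, and O5 bears the negative charge. OrbMol v2 (a neural network potential) provided the energies and geometries. All three points were computed with paired spins, as a singlet.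

The forecaster had the structures, the type of step, the method and a remark on the start, and no number. The forecaster judged the iron a strong hydride donor, electron rich through its phosphine arms, its amine and the further hydride H6b, which lay opposite H6a or near it and loosened Fe6-H6a, while the carbon monoxide took back too little density to tame the hydride. It took C7 for a fairly electrophilic centre, attached to an electron-poor unsaturated ring that it mistakenly thought would stabilise developing charge on O5 through conjugation; in fact C7 becomes saturated and cuts O5 off from the ring's π system. H9 was thought to hold O5 by a hydrogen bond from the outset and to tighten as the alkoxide formed, supplying much of the stabilisation, and the isopropyl groups were held to restrict the approach without blocking this outer-sphere path. The forecaster judged the barrier modest, as no bond besides the hydride link reorganised heavily, although separating charge in the gas phase carried a cost. The product, an iron cation with an alkoxide held only through H9 and electrostatics, was judged uphill from the neutral start, with the contact between the ions recovering most of that cost. The forecaster reasoned that a mildly uphill step pointed to a somewhat late saddle point, with Fe6-H6a well stretched and C7-H6a still long.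

The calculation now answers the opening question. OrbMol v2 was fitted to ωB97M-V/def2-TZVPD, and a small network trained at this level on similar steps corrected the electronic energies. The electronic energies include no zero-point energy, and a hydrogen moves in this step. Barriers are counted from the starting minimum, in gas-phase electronic energy. The step climbs to a saddle point 7.9 kcal/mol above the start. Only one starting arrangement and conformer of the partners was followed. The guess for the barrier, 10.0 kcal/mol, ended up 2.1 kcal/mol too high. The second minimum sits 3.1 kcal/mol above the first; on the end minus the start the forecaster gave 4.0 kcal/mol, which is 0.9 kcal/mol too high. The profile also gives 4.8 kcal/mol for the reverse step.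

The geometry follows, beginning with the migrating hydride. Bond lengths at the start and the end are left out, as too few were checked. C7-H6a is 1.65 Å at the transition state; on C7-H6a at the saddle point the forecaster named 1.58 Å, which is 0.07 Å too short. At the saddle point Fe6-H6a is 1.67 Å; the forecast of 1.72 Å for Fe6-H6a in the transition structure was 0.05 Å too long. The remaining distances complete the picture. O5···H9 reads 1.78 Å at the saddle point, and at the saddle point N9-H9 measures 1.03 Å. O5-C7 is 1.25 Å in the transition structure. Fe6-N9 is 2.07 Å at the transition state, and at the saddle point Fe6-P1 stands at 2.20 Å. Fe6-P4 is 2.21 Å in the transition structure, and at the transition state Fe6-H6b measures 1.54 Å. H9 stays on N9, and at the end it holds O5 in an ion pair, and its own move was not followed. At the end H6a still bridges to Fe6, a contact that is not drawn.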